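The two paths share their starting structures, `Cl[C:1]#[N+:7][N-:5]c1ccccc1` and `CO[C:6]#[CH:4]`. The chlorinated molecule has a reacting chain of three atoms: C1 carries the chlorine and is triply bonded to N7, which is bonded to N5, and N5 carries the phenyl group. N7 bears a formal positive charge and N5 a formal negative one. The other molecule has a triple bond between C6, which bears the methoxy group, and C4, which bears a hydrogen. The two ends of the chain, C1 and N5, each have to bond to one carbon of that triple bond, so a ring of five atoms closes, and both triple bonds of the starting structures become ring bonds. The paths share all of this and differ in one thing: which end meets which carbon.

On the substituted carbon at carbon path, `Cl[C:1]#[N+:7][N-:5]c1ccccc1.CO[C:6]#[CH:4]>>CO[c:6]1[c:1](Cl)[n:7][n:5](-c2ccccc2)[cH:4]1`, C1-C6 and N5-C4 form. Its product, `CO[c:6]1[cH:4][n:5](-c2ccccc2)[n:7][c:1]1Cl`, has the ring carbon with chlorine joined to the ring carbon with methoxy, and C4 joined to N5. On the substituted carbon at nitrogen path, `Cl[C:1]#[N+:7][N-:5]c1ccccc1.CO[C:6]#[CH:4]>>CO[c:6]1[n:5](-c2ccccc2)[n:7][c:1](Cl)[cH:4]1`, C1-C4 and N5-C6 form. Its product, `CO[c:6]1[cH:4][c:1](Cl)[n:7][n:5]1-c1ccccc1`, has C4 between the carbons with chlorine and methoxy, and the methoxy carbon bonded to the nitrogen with the phenyl group.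

By bond order is meant the Wiberg bond order in the IAO basis, at B3LYP-D3(BJ)/def2-SVP. Three questions stand open. How far have the new bonds come at each transition state? Does either bond run ahead of its partner? How high is each barrier?

Follow the substituted carbon at carbon path to its saddle point, where the reacting atoms form a ring of five. C1-C6 stands at 15% of its change in bond order at the transition state of the substituted carbon at carbon path, and N5-C4 stands at 11% of its change in bond order. On average the two forming bonds stand at 13% of their change in bond order. The substituted carbon at nitrogen path also reaches a saddle point with a ring of five reacting atoms, now closing through C1-C4 and N5-C6. C1-C4 stands at 13% of its change in bond order at the transition state of the substituted carbon at nitrogen path, and N5-C6 stands at 11% of its change in bond order. On average the two forming bonds stand at 12% of their change in bond order.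

Energies are given in electronic energy at ωB97M-V/def2-TZVP//B3LYP-D3(BJ)/def2-SVP in the gas phase and a barrier is counted from the separated molecules, unless something else is named. How high, then, do the two barriers stand? The barrier in electronic energy above the separated molecules at ωB97M-V/def2-TZVP//B3LYP-D3(BJ)/def2-SVP in the gas phase on the substituted carbon at nitrogen path, 5.1 kcal/mol, and that on the substituted carbon at carbon path, 5.7 kcal/mol, are about the same. Stated as a gap, the barrier in electronic energy above the separated molecules at ωB97M-V/def2-TZVP//B3LYP-D3(BJ)/def2-SVP in the gas phase of the substituted carbon at carbon path and that of the substituted carbon at nitrogen path lie 0.6 kcal/mol apart, which counts as about the same. The substituted carbon at nitrogen path and the substituted carbon at carbon path lie too close to name a winner.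

Where do the transition states lie along their paths? The transition state is early in both paths. How do the two saddle points compare in progress? The mean share of their change in bond order that the two forming bonds have made at the transition state of the substituted carbon at nitrogen path, 12%, and that at the transition state of the substituted carbon at carbon path, 13%, are about the same. How evenly do the two new bonds grow at each? The synchronicity at the transition state of the substituted carbon at carbon path, 0.84, is smaller than that at the transition state of the substituted carbon at nitrogen path, 0.91. Bond by bond, on each path, which of the pair has come further? At the transition state of the substituted carbon at carbon path, C1-C6 and N5-C4 are about equally far along, and C1-C4 and N5-C6 are about equally far along at the transition state of the substituted carbon at nitrogen path.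

Now the reaction energies. The reaction energy in electronic energy between the separate, relaxed molecules of the two sides at ωB97M-V/def2-TZVP//B3LYP-D3(BJ)/def2-SVP in the gas phase on the substituted carbon at carbon path, -120.0 kcal/mol, is higher than that on the substituted carbon at nitrogen path, -124.6 kcal/mol. A further comparison concerns the same two transition states: the barrier in electronic energy above the separated molecules at B3LYP-D3(BJ)/def2-SVP in the gas phase on the substituted carbon at carbon path, 2.6 kcal/mol, is higher than that on the substituted carbon at nitrogen path, 1.5 kcal/mol.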